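`C/[CH:9]=[N+:1](/C)[O-:6].CO/[CH:5]=[CH:8]/C>>CO[C@H:5]1[C@@H:9](C)[N:1](C)[O:6][C@@H:8]1C`

`C/[CH:9]=[N+:1](/C)[O-:6].C/[CH:8]=[CH:5]/C(F)(F)F>>C[C@@H:9]1[N:1](C)[O:6][C@@H:8](C)[C@@H:5]1C(F)(F)F`

The pair shown is made of two reactions of a single class: each time, from left to right as drawn, a 1,3-dipolar cycloaddition of a nitrone to an alkene.

Both members start from the same nitrone, and in both the alkene partner has a methyl group on C8. That gives two molecules on the left-hand side of each reaction. The nitrone has a double bond between C9 and N1, with a positive formal charge on N1 and a negative one on O6. The alkene has its double bond between C5 and C8. The right-hand side of each reaction is one molecule with no formal charges: a five-membered ring made up of N1, O6, C8, C5 and C9. For both members, two bonds are there on the right-hand side that are missing on the left: C9-C5 and O6-C8. C9-N1 drops to a single bond, and so does C5-C8. The one group that differs sits on C5. The methoxy member has a methoxy group there, attached through its oxygen, and the trifluoromethyl member has a trifluoromethyl group, attached through its carbon. On the left-hand side this group stands directly on an alkene carbon. On the right-hand side it stands on the same atom, now a ring carbon, so on both sides it sits on an atom whose bonds change.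

Either member's reaction energy is a difference between the separate, relaxed molecules of the two sides: right-hand side less left-hand side; the four reaction energies are electronic energies, computed for the gas phase; reactants and products keep the structures optimised at B3LYP-D3(BJ)/def2-SVP, at whichever level their energy is computed; two reaction energies within 1.0 kcal/mol of each other are too close to call; otherwise the more negative one is named as the lower.

The methoxy member has a reaction energy of -16.7 kcal/mol at B3LYP/def2-SVP, the trifluoromethyl member one of -23.6 kcal/mol; the trifluoromethyl member's reaction energy is the lower of the two, by 6.9 kcal/mol.

At B3LYP-D3(BJ)/def2-SVP the methoxy member shows a reaction energy of -24.5 kcal/mol, the trifluoromethyl member one of -31.3 kcal/mol; the difference comes to 6.8 kcal/mol, and the lower value belongs to the trifluoromethyl member.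

The difference, the trifluoromethyl member's reaction energy less the methoxy member's, is what a formal exchange would cost or give: the trifluoromethyl member's reaction forwards together with the methoxy member's backwards.

The step from B3LYP/def2-SVP to B3LYP-D3(BJ)/def2-SVP changes the reaction energy of the methoxy member by -7.8 kcal/mol and that of the trifluoromethyl member by -7.7 kcal/mol; that takes the difference from -6.9 kcal/mol to -6.8 kcal/mol: a change of 0.1 kcal/mol.

For 542 counted pairs from 654 reactions of the class, signs aside, the median is 7.2 kcal/mol for a reaction energy's shift and 0.6 kcal/mol for a difference's change, and 1.2 kcal/mol bounds the change in eight pairs out of ten; a lower member can be named at B3LYP/def2-SVP in 382 pairs: at B3LYP-D3(BJ)/def2-SVP the same member is lower in 344, the other in 2, and the call is too close in 36; the pairs counted for the class include this pair.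

For one more pair from the class, take the difference as it stands at B3LYP/def2-SVP and use that value at B3LYP-D3(BJ)/def2-SVP: eight pairs out of ten stay within 1.2 kcal/mol; the lower member stays the lower in 344 of 382 pairs that can be ranked; for a single reaction energy the median shift is 7.2 kcal/mol: at least twice a difference's 0.6 kcal/mol; what is measured is the change of level, not the error of either level.

For this pair the rule is off by 0.1 kcal/mol, a miss within the 1.2 kcal/mol that covers eight pairs in ten; the ranking is the same both times: the trifluoromethyl member lies lower at B3LYP/def2-SVP and at B3LYP-D3(BJ)/def2-SVP.

How often such an estimate holds was counted on some computed cases of the class; for further cases it may hold less often.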